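`Fc1cc(F)cc([C:4]2=[CH:7][C@@H:3]3O[C@H:1]2[CH:2]=[CH:9]3)c1>>Fc1cc(F)cc([C:4]#[CH:7])c1.o1[cH:3][cH:9][cH:2][cH:1]1`

`CC(=O)N(C)[C:4]1=[CH:7][C@H:3]2O[C@@H:1]1[CH:2]=[CH:9]2>>CC(=O)N(C)[C:4]#[CH:7].o1[cH:3][cH:9][cH:2][cH:1]1`

As drawn, from left to right, either reaction is a retro-Diels-Alder loss of an alkyne from a 7-oxanorbornadiene to a furan.

What stays the same in both reactions is the bicyclic core: a six-membered carbon ring with one oxygen atom bridging across it. The bridgehead carbons are C1 and C3, and each is bonded to that oxygen. Double bonds join C2 to C9 and C4 to C7, and C7 carries a hydrogen. In the 3,5-difluorophenyl member and the acetyl(methyl)amino member alike, C3-C7 and C1-C4 break, and no bond forms between atoms that were apart. C3-C9 rises to a double bond, C2-C1 rises to a double bond, and C9-C2 drops to a single bond. The double bond between C4 and C7 becomes a triple bond.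

The one group that is changed stands on C4. In the 3,5-difluorophenyl member, C4 is bonded to a carbon of a benzene ring that has two fluorine atoms, each meta to that carbon. In the acetyl(methyl)amino member, C4 is bonded to a nitrogen that also carries a methyl group and an acetyl group. Either group therefore sits directly on a reacting atom, one end of the breaking C1-C4 bond.

Each reaction gives two products. C1, C2, C9, C3 and the oxygen make up furan, the same molecule from both members. C4 and C7 leave as a terminal alkyne, with the varied group on C4 and the hydrogen on C7.

The energies in both media rest on the geometries optimised in the gas phase; a barrier means, for both members, the height above the reactant at its lowest located minimum; a gap is called only where it is larger than 1.0 kcal/mol; the kind of energy and the level stay the same throughout: electronic energy, at B3LYP-D3(BJ)/def2-SVP. In the gas phase, the 3,5-difluorophenyl member has a barrier of 35.0 kcal/mol and the acetyl(methyl)amino member one of 37.6 kcal/mol: the two lie 2.6 kcal/mol apart, and the 3,5-difluorophenyl member has the lower barrier. The barriers in a conductor-like polarizable continuum model of toluene are 35.5 kcal/mol for the 3,5-difluorophenyl member and 38.1 kcal/mol for the acetyl(methyl)amino member: the two lie 2.6 kcal/mol apart, and the 3,5-difluorophenyl member has the lower barrier. Between the gas phase and the conductor-like model of toluene the two barriers move by +0.5 kcal/mol (the 3,5-difluorophenyl member) and +0.5 kcal/mol (the acetyl(methyl)amino member): taken as the acetyl(methyl)amino member's barrier less the 3,5-difluorophenyl member's, the gap is +2.6 kcal/mol before the change and after, the same to the tenth. Over 202 counted pairs, made of 157 reactions of this class, the same change of medium moves a barrier by 0.1 kcal/mol in the median and a pair's gap by 0.1 kcal/mol, sizes without sign; eight of ten gaps move by 0.2 kcal/mol or less; 95 of the pairs have a gap that is called in the gas phase: in the conductor-like model of toluene the order is kept in 93 of these, turned round in none and too close to call in 2; this pair is among those counted. Where a further pair of the class comes in, the gap in the conductor-like model of toluene is estimated as the gap in the gas phase, plus or minus 0.2 kcal/mol in eight cases of ten; a barrier's own median move, 0.1 kcal/mol, does not exceed a gap's 0.1 kcal/mol; what is counted is what the change of medium does to a pair's gap, not the error of the continuum model. Here the gap moves by 0.0 kcal/mol, which is within the allowance of 0.2 kcal/mol; the 3,5-difluorophenyl member has the lower barrier in the gas phase and in the conductor-like model of toluene alike: the order holds.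

How often such an estimate holds was counted on some computed cases of the class; for further cases it may hold less often.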